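The reaction as drawn is `CC(C)=CCO[C@H]1c2ccccc2NC(=O)[C@@]1(CC=C(C)C)C(C)(C)[CH:9]=[CH2:6].C1CCC([C:8]#[N+:1][O-:3])CC1>>CC(C)=CCO[C@H]1c2ccccc2NC(=O)[C@@]1(CC=C(C)C)C(C)(C)[C@@H:9]1[CH2:6][C:8](C2CCCCC2)=[N:1][O:3]1`. This is a cycloaddition of a nitrile oxide to a terminal alkene. In the substrate, C6 is the terminal methylene carbon of a carbon-carbon double bond, and C9 is the alkene carbon that bears one hydrogen. C9 is bonded to a quaternary carbon with two methyl groups, and that carbon is bonded to a quaternary ring carbon next to the amide carbonyl. The substrate carries two further alkenes, each with two methyl groups at its far end; they bear no labels and keep their double bonds in the product. In the cyclohexyl nitrile oxide, C8 bears the cyclohexyl ring and a triple bond to N1. N1 carries a formal positive charge and O3 a formal negative charge. In the product, C6-C8 and C9-O3 are new bonds, and C9, C6, C8, N1 and O3 make up a ring. C6-C9 becomes single, and C8-N1 drops to a double bond.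

The forecaster was given the structures, the bonds that change, the method and what was asked, and no number. The forecaster pictured C9 as a neopentyl-type centre. It reasoned that the approach of O3 to C9 would be obstructed, while C6 would stay open. The forecaster expected the carbon-carbon bond to be the more advanced of the two at the transition state. It reasoned that the small oxygen end could remain farther off. The forecaster expected the surroundings of C9 to stretch C9-O3 a little beyond its usual value. It expected both forming distances to be long, as for an early step with a strong energy release. The forecaster expected the quaternary neighbour to raise the barrier somewhat. It reasoned that attractive contact between the large substrate and the cyclohexyl ring would offset much of that penalty.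

Both energies and geometries were obtained with a neural network potential, OrbMol v2. The potential imitates ωB97M-V/def2-TZVPD. A small network trained on like steps at the potential's target DFT level corrected geometries and energies alike. Values are gas-phase electronic energy, counted from the separated molecules. The first question is how high the barrier comes out. The calculation arrives at a barrier of 15.5 kcal/mol. The blind guess of 11.0 kcal/mol for the barrier lies 4.5 kcal/mol under the calculated value. Next come the two sides of the equation. Across them the calculation returns an energy change of -47.8 kcal/mol between the separate, relaxed molecules of both sides. The product structure has a C6-C8 separation of 1.50 Å at the end of the path, beside C9-O3 of length 1.45 Å at the end of the path. The barrier comes from one starting conformer.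

GFN2-xTB yielded charges and Wiberg bond orders. The next question is what the saddle point looks like. The two forming bonds appear as C6-C8 with a bond order of 0.27 at the saddle and C9-O3 with a bond order of 0.17. Inside the two partners, the same structure has C6-C9 with a bond order of 1.70, C8-N1 with a bond order of 2.10 and N1-O3 with a bond order of 1.36. Between the partners, the substrate has given up electron density at the saddle point, and the cyclohexyl nitrile oxide has taken up electron density at the transition state.

The remaining question concerns the forming distances themselves. The carbon-carbon contact shows C6-C8 at 2.16 Å in the transition structure. The forecast of 2.24 Å for C6-C8 is 0.08 Å longer than the calculated value. On the oxygen side the structure has C9-O3 at 2.37 Å at the saddle. The guess of 2.46 Å for C9-O3 is 0.09 Å longer than the calculated value.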